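Here is the reaction as drawn: `[n:7]1[c:6](-c2ccc(C(=O)NC[C@H](CC(O)=O)[C@@H](CC)C)cc2)[n:2][n:9][c:3](C)[n:8]1.C1C[C@H]2[CH:10]=[CH:4][C@@H]1C2>>c1c(ccc(C(=O)NC[C@@H]([C@@H](CC)C)CC(=O)O)c1)[C@:6]12[N:2]=[N:9][C@:3]([C@H:4]3[C@@H:10]1[C@@H]1CC[C@H]3C1)([N:8]=[N:7]2)C`. Two bonds form, C6-C10 and C3-C4. No bonded pair of atoms comes apart in the drawing. C10-C4 falls to a single bond. C6-N7, C6-N2, N8-C3 and C3-N9 drop to single bonds. N7-N8 and N9-N2 rise to double bonds. As drawn, the step is a cycloaddition of an alkene to a tetrazine, as far as the bicycle that still holds nitrogen.

Now the neighbours of the reacting atoms. C6 carries a benzene ring, and that ring carries an amide group at its opposite position. C3 carries a methyl group. C10 and C4 each carry one hydrogen, and each is bonded to a bridgehead carbon of the norbornene. The two carbon ends of the nitrogen ring differ, and the two alkene carbons match in their neighbours.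

That gives me my questions. Which new bond is shorter at the saddle point? Which partner gives electrons? How high does the barrier lie, and where does the step end? The energies and structures were computed with the neural network potential OrbMol v2. The potential was built to copy ωB97M-V/def2-TZVPD. Geometries and energies both include a correction from a small network taught on related steps at the potential's target DFT level.

I take the lengths. C3-C4 in the transition structure, 2.14 Å, is shorter than C6-C10, 2.20 Å. Beside them I set a C6-C10 distance of 1.56 Å at the product end and a C3-C4 distance of 1.55 Å at the product end.

Next I turn to the bond orders. The charges and the Wiberg bond orders were computed with GFN2-xTB. For the new bonds I read a C6-C10 bond order of 0.27 in the transition structure and a C3-C4 bond order of 0.30. The alkene bond has a C10-C4 bond order of 1.51. At C6 I find a C6-N7 bond order of 1.22 and a C6-N2 bond order of 1.25. At C3 I find an N8-C3 bond order of 1.21 and a C3-N9 bond order of 1.25. The two nitrogen pairs show an N7-N8 bond order of 1.56 and an N9-N2 bond order of 1.51.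

Now the electrons. The norbornene has given up electron density at the saddle point, and the substrate has taken up electron density at the transition state.

Last, the energies. Values are gas-phase electronic energy, measured from the isolated molecules. The calculation returns an activation barrier of 8.3 kcal/mol. For the two sides of the step I have an energy change of -29.0 kcal/mol between the separated, relaxed molecules of the two sides. One initial conformer lies behind the barrier.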